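The forecaster's first thought on seeing `C[S:5]Cc1ccco1.C1C[CH:8]([Br:6])C1>>C[S@@+:5](Cc1ccco1)[CH:8]1CCC1.[Br-:6]` was that the sulfur should attack C8 from the side opposite Br6. As drawn, from left to right, this step is a bimolecular alkylation of a sulfide by an alkyl halide to a sulfonium salt. Partner A is `C[S:5]Cc1ccco1`, which bears S5, and partner B is `[Br:6][CH:8]1CCC1`, which bears Br6 and C8. Partner A carries a methyl group and a furylmethyl group on sulfur. Partner B is a ring of four carbon atoms bearing one bromine. S5-C8 forms in this step and C8-Br6 breaks.

How high a barrier should these structures give? The forecaster judged the sulfur a soft nucleophile of moderate strength. It reasoned that the furan ring would stand too far from sulfur to do more than withdraw electrons mildly through its oxygen. The forecaster thought that the ring of partner B would resist flattening at C8, and it expected the neighbouring ring carbons to stand in the way of the incoming sulfur. Both effects were expected to put the barrier above that of a simple open-chain secondary bromide.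

How long should the two changing bonds be at the transition state? The forecaster reasoned that S5-C8 would stay long because sulfur was large and its bonds to carbon were long to begin with. The forecaster argued that C8-Br6 would be stretched past its normal length because the breaking of that bond had to stabilise the positive charge developing on sulfur, but that reason is mistaken: the bond stretches because bromine leaves with the bonding pair as sulfur attacks C8.

Where should the transition state sit along the path? The forecaster reasoned that neutral partners giving a cation and an anion would make the step uphill in free energy. It assumed that both bond changes would be past the midpoint, and it concluded that the transition state would be late.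

What does the path look like? In the calculation, the path has a single stage, and its saddle point has a single imaginary frequency of 341i cm-1. The three reacting atoms there make an angle S5-C8-Br6 of 154° at the transition state.

What of the bond to sulfur? The path holds an S5-C8 distance of 1.82 Å at the product end of the path, and the saddle point has an S5-C8 distance of 2.65 Å at the transition state. The forecast of 2.40 Å for S5-C8 was 0.25 Å too short.

And the bond to bromine? The optimised structures give a C8-Br6 distance of 1.99 Å at the reactant end of the path, and the saddle point has a C8-Br6 distance of 2.70 Å at the transition state. The forecast of 2.50 Å for C8-Br6 was 0.20 Å too short.

How far have the two bonds come? The bond orders are of Wiberg's kind, in the IAO basis and the charges are IAO charges, at B3LYP-D3(BJ)/ma-def2-SVP (with p functions on hydrogen). The saddle point has S5-C8 with a bond order of 0.30 at the transition state and C8-Br6 with a bond order of 0.35. S5-C8 has made 31% of its change in bond order, and C8-Br6 has made 63% of its change in bond order. On average the two forming and breaking bonds stand at 47% of their change in bond order. The blind forecast that the transition state would be late does not hold: this is a central transition state.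

Which pair of frontier orbitals lies closest? The gap from the HOMO of partner A to the LUMO of partner B at B3LYP-D3(BJ)/ma-def2-SVP (with p functions on hydrogen), 5.8 eV, is smaller than the gap from the HOMO of partner B to the LUMO of partner A at B3LYP-D3(BJ)/ma-def2-SVP (with p functions on hydrogen), 7.1 eV.

What, finally, does the climb cost? What follows is free energy (harmonic, 1 M) at ωB97X-D/def2-TZVP on geometries from B3LYP-D3(BJ)/ma-def2-SVP (with p functions on hydrogen) in a conductor-like polarizable continuum model of acetonitrile wherever nothing else is named, with each barrier counted from the complex of the two partners; the geometries were optimised in that medium too. The shapes of the partners at the saddle point come first: the electronic distortion energy of partner A at B3LYP-D3(BJ)/ma-def2-SVP (with p functions on hydrogen) in a conductor-like polarizable continuum model of acetonitrile, 0.3 kcal/mol, is smaller than that of partner B, 26.0 kcal/mol. Against that stands an electronic interaction energy of -12.0 kcal/mol between the two distorted partners at the transition state at B3LYP-D3(BJ)/ma-def2-SVP (with p functions on hydrogen) in a conductor-like polarizable continuum model of acetonitrile. The step as a whole comes with a reaction energy in free energy (harmonic, 1 M) between the minima at the two ends of the path at ωB97X-D/def2-TZVP//B3LYP-D3(BJ)/ma-def2-SVP (with p functions on hydrogen) in a conductor-like polarizable continuum model of acetonitrile that comes to -5.5 kcal/mol. At this level and between these minima, the forecast that the step would be uphill in free energy does not hold. For the climb itself, keeping the structures of the saddle point and of the minima on both sides as B3LYP-D3(BJ)/ma-def2-SVP (with p functions on hydrogen) gave them, the barrier in free energy (harmonic, 1 M) above the complex of the two partners in a conductor-like polarizable continuum model of acetonitrile is 20.7 kcal/mol at B3LYP-D3(BJ)/ma-def2-SVP (with p functions on hydrogen), 27.4 kcal/mol at M06-2X/def2-TZVP, 24.8 kcal/mol at PBE0-D3(BJ)/def2-TZVP, 26.7 kcal/mol at ωB97M-V/def2-TZVP and 28.0 kcal/mol at ωB97X-D/def2-TZVP. The blind forecast of 26.0 kcal/mol for the barrier in free energy (harmonic, 1 M) above the complex of the two partners at ωB97X-D/def2-TZVP//B3LYP-D3(BJ)/ma-def2-SVP (with p functions on hydrogen) in a conductor-like polarizable continuum model of acetonitrile was 2.0 kcal/mol too low, which counts as a hit.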